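`C[CH:4]1[O:7][CH2:2][CH2:8]1`

The bonds to break are C4-C8 and C2-O7, and the ones that rise to double bonds are C2-C8 and C4-O7, all in `C[CH:4]1[O:7][CH2:2][CH2:8]1>>C[CH:4]=[O:7].[CH2:2]=[CH2:8]`. A class here gathers steps in which the same bonds change; in this step a carbon-carbon bond breaks, a carbon-oxygen bond breaks, a carbon-carbon single bond becomes a double bond and a carbon-oxygen single bond becomes a double bond; its fellow members are steps that start from one molecule, from two public data sets, recomputed here. In the steps of one class the same bonds change and the same ones share an atom; the members have at most 9 non-hydrogen atoms.

Note to self on the drawing. The reactant is a methyl-substituted oxetane, one molecule with a four-membered ring of three carbons and one oxygen. Going round the ring, O7 is bonded to C4 and C2, and C8 is bonded to C2 and C4. C4 is the substituted ring carbon: it bears the methyl group and one hydrogen besides O7 and C8. C2 and C8 are methylene groups with two hydrogens each, and O7 carries no substituent, just its two ring bonds. The two bonds that break lie opposite each other in the ring and share no atom. The molecule is neutral, with no formal charge anywhere. At the saddle point the reacting atoms C2, C8, C4 and O7 form a ring of four atoms. Two molecules come out: acetaldehyde, where C4 now has its double bond to O7 alongside the methyl group and the hydrogen, and ethylene, two methylene ends joined by the new double bond C2-C8.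

Electronic energies in the gas phase, barriers from the minimum at the reactant end of the path; both levels on geometries from B3LYP-D3(BJ)/def2-SVP. This step's barrier reads 65.0 kcal/mol at B3LYP/def2-SVP and 64.6 kcal/mol at B3LYP-D3(BJ)/def2-SVP, a move by -0.4 kcal/mol. In its class, 99 steps computed alike, the same change comes to -0.5 kcal/mol in the median and to between -0.8 kcal/mol and -0.2 kcal/mol in eight of ten: this step lies inside that span. For a next step computed alike expect the barrier at B3LYP-D3(BJ)/def2-SVP within 0.3 kcal/mol of its barrier at B3LYP/def2-SVP plus the class's median: of the steps counted, eight of ten or more bear that out. This step's own barriers, 65.0 kcal/mol at B3LYP/def2-SVP and 64.6 kcal/mol at B3LYP-D3(BJ)/def2-SVP, differ by 0.4 kcal/mol; with the median added the sum reads 64.5 kcal/mol and misses by 0.1 kcal/mol: within the allowance. This step is one of the 99 steps counted.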